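`O=[N+]([O-])/[CH:4]=[CH:7]/[CH:3]=[CH2:9].Fc1cccc(C[CH:8]=[O:6])c1`

A nitro group sits on C4, at one end of the carbon chain C4, C7, C3, C9, and the other end, C9, is a methylene end; in the second molecule a benzyl group with fluorine on its ring sits on the aldehyde carbon C8, which is double-bonded to O6: `O=[N+]([O-])/[CH:4]=[CH:7]/[CH:3]=[CH2:9].Fc1cccc(C[CH:8]=[O:6])c1>>O=[N+]([O-])[C@H:4]1[CH:7]=[CH:3][CH2:9][C@H:8](Cc2cccc(F)c2)[O:6]1`.

The step drawn here, read from left to right, is a hetero-Diels-Alder reaction of a diene with a heterodienophile. Partner A is `[CH2:9]=[CH:3]/[CH:7]=[CH:4]/[N+](=O)[O-]`, which bears C3, C4, C7 and C9, and partner B is `[O:6]=[CH:8]Cc1cccc(F)c1`, which bears O6 and C8. Two bonds form, C9-C8 and C4-O6. C8-O6, C9-C3 and C7-C4 each drop to a single bond, and C3-C7 rises to a double bond. The product is drawn with a six-membered ring that holds one oxygen.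

The forecaster reasoned that the nitro group would make C4 the carbon best able to carry negative charge. It reasoned that C9 should therefore reach toward C8 first and push electron density along the chain onto C4, but it mistook the direction of flow: C8 is the electrophilic end of the carbonyl group, so bonding to it draws density out of the chain. O6 was thought to swing in toward C4 only later, and the forecaster expected C9-C8 to be further along than C4-O6 at the transition state. One would expect C9-C8 to be the shorter contact at that point, and C4-O6 would stand clearly further apart. The forecaster assumed that a strong carbon-oxygen pi bond would make the aldehyde a poor two-atom partner. It argued that the gas phase would offer nothing to stabilise the charge separation and that bringing two molecules together would add an entropic cost to the free-energy barrier.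

The next question is how long the two new contacts are at the saddle point. The calculation locates C9-C8 at 2.02 Å and C4-O6 at 1.99 Å at the transition state. The forecast of 2.05 Å for C9-C8 was 0.03 Å too long, which counts as a hit. Turning to the oxygen side, the forecast of 2.50 Å for C4-O6 was 0.51 Å too long. The path runs in one stage, and the saddle point is central.

How far has each bond come? Charges are IAO charges and bond orders are Wiberg bond orders in the IAO basis, at B3LYP-D3(BJ)/def2-SVP. In these terms the optimised structure has a C9-C8 bond order of 0.49 at the transition state and a C4-O6 bond order of 0.37. C9-C8 has covered 49% of the way to its product bond order, and C4-O6 has covered 35% of the way to its product bond order. The blind forecast that C9-C8 would be further along than C4-O6 at the transition state has the numbers leaning in its favour: C9-C8 is ahead in bond order, though not by enough on every measure for a firm call. Along the chain of partner A the same structure shows a C3-C7 bond order of 1.43 at the transition state, a C9-C3 bond order of 1.40 and a C7-C4 bond order of 1.42.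

Which partner gives electrons at the saddle point? In the computed structure, partner A has given up 0.16 e of charge at the transition state, and partner B has taken up 0.16 e of charge at the transition state.

What remains is the height of the step. Energies are given in free energy (low modes after Grimme, 1 atm) at ωB97M-V/def2-TZVP//B3LYP-D3(BJ)/def2-SVP in the gas phase and a barrier is counted from the separated molecules, unless something else is named. The calculation arrives at a barrier of 43.7 kcal/mol above the separated molecules, in free energy (low modes after Grimme, 1 atm) at ωB97M-V/def2-TZVP//B3LYP-D3(BJ)/def2-SVP in the gas phase. The blind forecast of 32.0 kcal/mol for the barrier in free energy (low modes after Grimme, 1 atm) above the separated molecules at ωB97M-V/def2-TZVP//B3LYP-D3(BJ)/def2-SVP in the gas phase was 11.7 kcal/mol too low.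

What does it cost to bend each partner into shape? The 27.9 kcal/mol of electronic energy to distort partner A, the 16.1 kcal/mol of electronic energy to distort partner B and the electronic interaction energy of -24.0 kcal/mol between them add up to the barrier of 20.0 kcal/mol in electronic energy above the separated molecules at B3LYP-D3(BJ)/def2-SVP in the gas phase.

Where does the step end? The calculation closes it with a -11.9 kcal/mol reaction energy between the separate, relaxed molecules of the two sides, in free energy (low modes after Grimme, 1 atm) at ωB97M-V/def2-TZVP//B3LYP-D3(BJ)/def2-SVP in the gas phase.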